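Question: which bonds change in the step below, and what barrier does the calculation give for it? On the left of `CC(C)/[CH:2]=[S+:3]/[O-:4].CN(C)C(=O)[CH:5]=[CH2:7]>>CC(C)[C@@H:2]1[S:3][O:4][C@H:5](C(=O)N(C)C)[CH2:7]1` an isopropyl group sits on C2 and a dimethylamide group on C5. The step drawn here, read from left to right, is a 1,3-dipolar cycloaddition of a sulfine (a thiocarbonyl oxide) to an alkene. C2 carries that isopropyl group and one hydrogen and is double-bonded to S3. S3 bears the formal positive charge and is joined to O4, which bears the formal negative charge. In the other molecule, C5 carries one hydrogen and the carbonyl carbon of the dimethylamide group, and it is double-bonded to C7, a methylene end with two hydrogens. The nitrogen of the amide group carries two methyl groups, and neither the carbonyl group nor the nitrogen has a bond on the list of changes. Two bonds form: C2-C7 joins the carbon end of the sulfine to the methylene end of the alkene, and O4-C5 joins the oxygen end of the sulfine to the alkene carbon that bears the amide group. C2-S3 drops to a single bond, and C7-C5 drops to a single bond. The new feature of the product is a five-membered ring of C2, S3, O4, C5 and C7, with three carbons, one sulfur and one oxygen. In this ring C2 bears the isopropyl group and one hydrogen, C5 the dimethylamide group and one hydrogen, and C7 two hydrogens, while S3 and O4 are drawn neutral. C2 and C5 are drawn as stereocentres. The geometries come from B3LYP-D3(BJ)/def2-SVP; the barriers, electronic energies in the gas phase, count from the complex of the two partners. Counted from the separated molecules this step's barrier at B3LYP-D3(BJ)/def2-SVP is 0.3 kcal/mol: the two first bind to a complex 11.5 kcal/mol below them, and it is from that complex that the climb to the saddle point starts; so the barriers here count from it. The depth of the complex is no sharp number here: in a double-zeta basis close partners borrow each other's basis functions, and that lowers both the complex and the transition state by a few kcal/mol against the separated molecules. +5.5 kcal/mol: by so much this step's barrier moves from B3LYP-D3(BJ)/def2-SVP, 11.8 kcal/mol, to B3LYP-D3(BJ)/def2-TZVP, 17.3 kcal/mol. Among the 450 steps of its class computed alike the median move is +5.7 kcal/mol; between +4.5 kcal/mol and +6.9 kcal/mol lie eight of ten: this step lies inside that span. The barrier at B3LYP-D3(BJ)/def2-SVP with the class's median added came within 1.2 kcal/mol of the barrier at B3LYP-D3(BJ)/def2-TZVP in eight of ten or more of these steps: allow for as much on a next step of the class. For this step the sum is 17.5 kcal/mol and the barrier at B3LYP-D3(BJ)/def2-TZVP 17.3 kcal/mol: 0.2 kcal/mol apart, within the allowance; with nothing added the two barriers lie 5.5 kcal/mol apart; this step is one of the 450 steps counted.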